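What barrier does the calculation give for the step `CCC[CH2:1][OH:7].Clc1cccc([N:5]=[CH2:8])c1>>CCC[CH:1]=[O:7].Clc1cccc([NH:5][CH3:8])c1`, and how far does that number differ from one level of theory to the next?

In the first reactant, `CCC[CH2:1][OH:7]`, C1 carries a propyl chain, the hydrogen H1 and the oxygen O7, and O7 carries the hydrogen H7. In the second reactant, `[CH2:8]=[N:5]c1cccc(Cl)c1`, N5 is doubly bonded to the methylene end C8 and also stands on a benzene ring, with a chlorine meta to N5. Both hydrogens have to change partners. H1-C1 and O7-H7 break, and H1-C8 and H7-N5 form. C1-O7 rises to a double bond and C8-N5 drops to a single bond. The product side has C8 as a methyl group on N5, and N5 keeps its ring.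

As drawn, from left to right, this step is an uncatalysed transfer of two hydrogens from an alcohol to an imine.

The saddle point and the minima on both sides were optimised at B3LYP-D3(BJ)/def2-SVP, and every other level here is a single point on those geometries. How high does the saddle point lie, and what separates the two sides in energy? The level is B3LYP-D3(BJ)/def2-SVP in the gas phase, the energies are given in electronic energy and a barrier is counted from the separated molecules, unless something else is named. The calculation gives a 14.4 kcal/mol barrier in electronic energy above the separated molecules at B3LYP-D3(BJ)/def2-SVP in the gas phase. For the step as a whole, the answer is a reaction energy of -15.7 kcal/mol in electronic energy between the separate, relaxed molecules of the two sides at B3LYP-D3(BJ)/def2-SVP in the gas phase.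

What happens when the functional stays and the basis set changes? The next level is B3LYP-D3(BJ)/def2-TZVP, and on these geometries it yields a 20.1 kcal/mol barrier in electronic energy above the separated molecules at B3LYP-D3(BJ)/def2-TZVP//B3LYP-D3(BJ)/def2-SVP in the gas phase. Going from B3LYP-D3(BJ)/def2-SVP to B3LYP-D3(BJ)/def2-TZVP//B3LYP-D3(BJ)/def2-SVP, in electronic energy in the gas phase, raises the barrier, counted from the separated molecules, by 5.7 kcal/mol. Between the two sides of the step stands a reaction energy of -13.3 kcal/mol in electronic energy between the separate, relaxed molecules of the two sides at B3LYP-D3(BJ)/def2-TZVP//B3LYP-D3(BJ)/def2-SVP in the gas phase.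

The remaining level, M06-2X/6-311+G(d,p), has another functional and another basis set. What does it give for the same saddle point? Its single points come to a 24.8 kcal/mol barrier in electronic energy above the separated molecules at M06-2X/6-311+G(d,p)//B3LYP-D3(BJ)/def2-SVP in the gas phase. Going from B3LYP-D3(BJ)/def2-SVP to M06-2X/6-311+G(d,p)//B3LYP-D3(BJ)/def2-SVP, in electronic energy in the gas phase, raises the barrier, counted from the separated molecules, by 10.4 kcal/mol. The two sides of the step are then separated by a reaction energy of -12.1 kcal/mol in electronic energy between the separate, relaxed molecules of the two sides at M06-2X/6-311+G(d,p)//B3LYP-D3(BJ)/def2-SVP in the gas phase.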